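How much of the new ring exists when the two molecules stand at the saddle point? The step as drawn is `CC(=O)[C:5]#[N+:2][S-:6].C/[N:4]=[CH:9]/CCC#N>>CC(=O)[C:5]1=[N:2][S:6][C@H:9](CCC#N)[N:4]1C`. The step drawn here, read from left to right, is a 1,3-dipolar cycloaddition of a nitrile sulfide to an imine. Here partner A is `CC(=O)[C:5]#[N+:2][S-:6]`, which bears N2, C5 and S6, and partner B is `C/[N:4]=[CH:9]/CCC#N`, which bears N4 and C9.

Start with what the drawing shows. C5 carries the acetyl group, N2 carries the formal positive charge and S6 carries the formal negative one. N4 carries a methyl group, and C9 carries a hydrogen and the chain that ends in the cyano group. Two bonds form: C5-N4 and S6-C9. The C5-N2 triple bond becomes a double bond, and N4-C9 drops to a single bond. The product holds a five-membered ring of two carbons, two nitrogens and one sulfur.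

What has to be known, then? Where do the new bonds stand at the saddle point? Which partner gives electrons? How high is the climb, and where does the step end?

Take the geometry to begin with. The optimised saddle point, with a single imaginary frequency of 288i cm-1, has lengths of 2.02 Å for C5-N4 and 2.85 Å for S6-C9 at the transition state. At the other end of the path, the ring has C5-N4 at 1.39 Å at the product end of the path and S6-C9 at 1.86 Å.

A length is only a distance, and the question of bonding calls for bond orders. Here the bond orders are of Wiberg's kind, in the IAO basis and the charges are IAO charges, at B3LYP-D3(BJ)/def2-SVP. For the new bonds, the bond order of C5-N4 at the transition state, 0.35, is larger than that of S6-C9, 0.18. And the two bonds that lose order? The same structure has a C5-N2 bond order of 2.12 at the transition state and an N4-C9 bond order of 1.71. On the scale of the whole path, on average the two forming bonds stand at 25% of their change in bond order. That settles the opening question. The saddle point is early.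

What does the motion across the saddle point involve? In the calculation, C5-N4 makes up 81% of the stretching of the two forming bonds in the imaginary mode, and S6-C9 makes up 19% of the stretching of the two forming bonds in the imaginary mode.

Now the electrons, starting from the frontier orbitals of the separate molecules. The gap from the HOMO of partner A to the LUMO of partner B at B3LYP-D3(BJ)/def2-SVP, 6.2 eV, is larger than the gap from the HOMO of partner B to the LUMO of partner A at B3LYP-D3(BJ)/def2-SVP, 4.4 eV. Do the charges of the two partners show a transfer in that same sense? The computed structure answers plainly: partner B has given up 0.10 e of charge at the transition state, and partner A has taken up 0.10 e of charge at the transition state.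

The energy comes next, and the convention has to be clear before any value is read. Note that the level is M06-2X/def2-TZVP//B3LYP-D3(BJ)/def2-SVP in the gas phase and the energies are given in electronic energy, unless something else is named; a barrier is counted from the separated molecules. How high is the climb? The step has a barrier in electronic energy above the separated molecules at M06-2X/def2-TZVP//B3LYP-D3(BJ)/def2-SVP in the gas phase that comes to 3.0 kcal/mol. Where does the step end? The ring product stands at a reaction energy of -47.0 kcal/mol in electronic energy between the separate, relaxed molecules of the two sides at M06-2X/def2-TZVP//B3LYP-D3(BJ)/def2-SVP in the gas phase.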